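`C[N+:5]([B-:8](F)(F)[CH2:1][C:2](c1ccc(F)cc1)=[CH2:7])=[CH2:9]`

What does changing the group on C2 from 3-cyanophenyl to 4-fluorophenyl do to the barrier of this rearrangement and to its transition state?

The 4-fluorophenyl member is drawn as `C[N+:5]([B-:8](F)(F)[CH2:1][C:2](c1ccc(F)cc1)=[CH2:7])=[CH2:9]>>C[N:5]([B:8](F)F)[CH2:9][CH2:7][C:2](c1ccc(F)cc1)=[CH2:1]`, and the 3-cyanophenyl member as `C[N+:5]([B-:8](F)(F)[CH2:1][C:2](c1cccc(C#N)c1)=[CH2:7])=[CH2:9]>>C[N:5]([B:8](F)F)[CH2:9][CH2:7][C:2](c1cccc(C#N)c1)=[CH2:1]`. In each reactant N5 carries a methyl group, a double bond to C9 and a single bond to B8. B8 carries two fluorines and C1. C1 is joined to C2, and C2 carries the aryl group and a double bond to C7. The drawn formal charges, positive on N5 and negative on B8, are gone in the product. Reading from reactant to product, C7-C9 forms and C1-B8 breaks, while C2-C1 rises to a double bond, C7-C2 drops to a single bond and N5-C9 drops to a single bond. The six atoms C1, C2, C7, C9, N5 and B8 make up the ring in which this happens.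

The group on C2 is the one difference between the members. C2 stands at neither end of the bond that forms or the bond that breaks. It is the central atom of the chain C1, C2, C7, next to C7 at the forming bond and next to C1 at the breaking one. Two questions are open. How far apart do the two barriers lie? And do the bonds at C7 and C1 differ between the members at the transition state?

Unless the sentence names something else, read every energy as electronic energy at ωB97M-V/def2-TZVP on geometries from B3LYP-D3(BJ)/def2-SVP in the gas phase and every barrier as measured from the reactant at its lowest located minimum. On the barrier itself, going from the 3-cyanophenyl member to the 4-fluorophenyl member lowers the barrier in electronic energy above the reactant at its lowest located minimum at ωB97M-V/def2-TZVP//B3LYP-D3(BJ)/def2-SVP in the gas phase by 2.4 kcal/mol, from 8.9 kcal/mol to 6.5 kcal/mol.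

Now the transition states. The bond orders are of Wiberg's kind, in the IAO basis, at B3LYP-D3(BJ)/def2-SVP. C7 is the neighbour of C2 that takes on the new bond, and C1 is the neighbour that gives up boron. How far has each of these two bonds come within each member? At the transition state of the 4-fluorophenyl member, C7-C9 is further along than C1-B8, and C7-C9 is further along than C1-B8 at the transition state of the 3-cyanophenyl member.

Do the bonds differ from one member to the other, in length or in progress? Across the pair, the two members are about the same in the C7-C9 distance, the C1-B8 distance, the share of its change in bond order that C7-C9 has made and the share of its change in bond order that C1-B8 has made, all at the transition state. And where on the path does the saddle point stand? Here the transition state is early in both members.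

Where does the step end? In the calculation, the reaction energy in electronic energy between the reactant and the product, each at its lowest located minimum at ωB97M-V/def2-TZVP//B3LYP-D3(BJ)/def2-SVP in the gas phase for the 4-fluorophenyl member, -25.3 kcal/mol, is lower than that for the 3-cyanophenyl member, -23.8 kcal/mol.

The pair of barriers comes once more with the method used for the geometries: the barrier in electronic energy above the reactant at its lowest located minimum at B3LYP-D3(BJ)/def2-SVP in the gas phase for the 4-fluorophenyl member, 3.2 kcal/mol, is lower than that for the 3-cyanophenyl member, 4.7 kcal/mol.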